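`C=[C:4]=[C:6](C)[CH:8](C)[C:7](N)=O`

On seeing the structures, the forecaster thought of a shift of the amide carbon C7 from one side of a three-carbon unit to the other. The reaction in question is `C=[C:4]=[C:6](C)[CH:8](C)[C:7](N)=O>>C=[C:4]([C:7](N)=O)/[C:6](C)=[CH:8]\C`. As drawn, the reactant `C=[C:4]=[C:6](C)[CH:8](C)[C:7](N)=O` has C7 bonded to C8, with a double bond between C4 and C6. In the product `C=[C:4]([C:7](N)=O)/[C:6](C)=[CH:8]\C` the amide carbon stands on C4. Between the two drawings C7-C4 forms and C7-C8 breaks, C4-C6 drops to a single bond and C6-C8 rises to a double bond. The four reacting atoms form a ring of four at the transition state.

The forecaster reasoned that a carbonyl carbon should migrate with some ease, and it reasoned that its pi system could interact with the three-carbon fragment while partly detached. It thought that the nitrogen lone pair and the methyl groups on C6 and C8 would lend some stabilisation. The forecaster argued that the migrating carbon could not keep full bonding on both sides, so the climb was expected to be demanding whatever the product side offered. On geometry, the forecaster assumed that both changing bonds would be stretched, since one carbon would bridge two alike carbon partners. It expected the forming bond to be the longer of the two, since it judged C4 to be harder to approach. With two distances of like size in mind, the forecaster concluded that the transition state would be central.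

The calculated saddle point comes next, geometry before energy. It shows C7-C4 at 1.70 Å and C7-C8 at 1.75 Å at the transition state. A word on definitions is needed here: the charges are IAO charges and the bond orders are of Wiberg's kind, in the IAO basis, at B3LYP-D3(BJ)/def2-SVP on the data set's geometries. The migrating carbon has a bond order of 0.67 for C7-C4 at the transition state and a bond order of 0.67 for C7-C8. The carbon framework beneath it shows a bond order of 1.13 for C6-C8 and a bond order of 1.26 for C4-C6. On how much of its change each bond has made: C7-C4 has made 72% of its change in bond order, and C7-C8 has made 28% of its change in bond order. For the pair, the two forming and breaking bonds have made 50% of their change in bond order on average. The calculation further gives a synchronicity of 0.57 at the transition state.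

For the energies a convention applies: barriers are counted from the reactant as the data set optimised it on its own; unless something else is named they are given in electronic energy, in the gas phase, at B3LYP-D3/TZVP. The saddle point and the energies, at B3LYP-D3/TZVP, come from the RGD1 data set, which assigned the saddle point to this reaction with a trained classifier and reports no path followed from it at a DFT level; ours, on the data set's geometries, are the bond orders and charges, at B3LYP-D3(BJ)/def2-SVP. What is and is not shown about the assignment of this saddle point is contained in that statement. The calculation gives a barrier of 78.2 kcal/mol in electronic energy at B3LYP-D3/TZVP in the gas phase (above the reactant as the data set optimised it on its own). Between the two sides it gives a -11.4 kcal/mol reaction energy in electronic energy at B3LYP-D3/TZVP in the gas phase (between the molecules of the two sides, each as the data set optimised it on its own). The back reaction faces an 89.6 kcal/mol reverse barrier in electronic energy at B3LYP-D3/TZVP in the gas phase (above the product as the data set optimised it on its own).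

The verdicts can now be taken item by item. On the forming bond: the blind forecast of 2.15 Å for C7-C4 at the transition state came out 0.45 Å too long. On the breaking bond: the forecast of 2.05 Å for C7-C8 came out 0.30 Å too long. On the position of the saddle point: the blind forecast that the transition state would be central holds: the saddle point is central. On the height of the climb: the blind forecast of 39.0 kcal/mol for the barrier in electronic energy at B3LYP-D3/TZVP in the gas phase (above the reactant as the data set optimised it on its own) came out 39.2 kcal/mol too low.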